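`C[C@@H:7]1[C:8](=O)[CH2:5][CH2:6]1`

Both members are cyclobutanones, rings of four carbon atoms in which C8 is the carbonyl carbon, C5 and C6 are methylene groups, and C7 carries one substituent. The methyl member is `C[C@H:7]1[CH2:6][CH2:5][C:8]1=O` and the hydroxy member is `O=[C:8]1[CH2:5][CH2:6][C@@H:7]1O`. In each, C7-C6 breaks and C5-C8 breaks. The products are ethylene, `[CH2:5]=[CH2:6]`, made of C5 and C6, and a ketene made of C7 and C8 that keeps the substituent: `C[CH:7]=[C:8]=O` or `O=[C:8]=[CH:7]O`. The group that varies stands directly on C7, an atom that gives up a bond, and next to the carbonyl carbon C8.

From the structures the forecaster reasoned that C7 would take on trigonal, radical-like or cationic character as its bond to C6 stretches. It reasoned that a lone pair of the hydroxy oxygen could delocalise into the emerging p orbital on C7 and stabilise the transition state. The methyl group was thought to offer much weaker help at that carbon. The forecaster expected the hydroxy member to have the lower barrier.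

For what comes next, energies are given in electronic energy at ωB97M-V/def2-TZVP//B3LYP-D3(BJ)/def2-SVP in the gas phase, unless something else is named, and a barrier is counted from the minimum at the reactant end of the path. On the order of the two members, the blind forecast that the hydroxy member would have the lower barrier holds: the barrier in electronic energy above the minimum at the reactant end of the path at ωB97M-V/def2-TZVP//B3LYP-D3(BJ)/def2-SVP in the gas phase for the hydroxy member, 51.3 kcal/mol, is lower than that for the methyl member, 55.5 kcal/mol. In the calculation, the barrier in electronic energy above the minimum at the reactant end of the path at ωB97M-V/def2-TZVP//B3LYP-D3(BJ)/def2-SVP in the gas phase of the hydroxy member lies 4.2 kcal/mol below that of the methyl member. As to the size of that gap, the blind forecast of 4.0 kcal/mol for the gap by which the hydroxy member would lie below the other, both barriers taken in electronic energy above the minimum at the reactant end of the path at ωB97M-V/def2-TZVP//B3LYP-D3(BJ)/def2-SVP in the gas phase, came out 0.2 kcal/mol too small, which counts as a hit.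

The transition states can now be inspected bond by bond; in both, the reacting atoms form a ring of four atoms. The substituent sits on C7. The bond to ask about at the outset is C7-C6, where C7-C6 at the transition state of the methyl member, 2.59 Å, is shorter than that bond at the transition state of the hydroxy member, 2.71 Å. Across the ring, at the carbonyl carbon, C5-C8 at the transition state of the hydroxy member, 2.05 Å, is longer than that bond at the transition state of the methyl member, 1.78 Å.

Lengths say how stretched a bond is; for how far it has changed, bond orders are Wiberg bond orders in the IAO basis, at B3LYP-D3(BJ)/def2-SVP. Within the methyl member, C7-C6 is further along than C5-C8 at the transition state of the methyl member, and the transition state of the methyl member is central. Within the hydroxy member, at the transition state of the hydroxy member, C5-C8 is less advanced than C7-C6, and the transition state of the hydroxy member is late. How evenly the bonds of the ring change is given by the synchronicity: the synchronicity at the transition state of the hydroxy member, 0.86, is larger than that at the transition state of the methyl member, 0.72. The end of the step is also part of the comparison, and here the reaction energy in electronic energy between the minima at the two ends of the path at ωB97M-V/def2-TZVP//B3LYP-D3(BJ)/def2-SVP in the gas phase for the hydroxy member, 37.8 kcal/mol, is higher than that for the methyl member, 28.4 kcal/mol. For the progress of the two breaking bonds, the computed bond orders say that the mean share of their change in bond order that the two breaking bonds have made at the transition state of the hydroxy member, 77%, is larger than that at the transition state of the methyl member, 57%.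

Which mean share of bond-order change goes with which barrier in this pair? In this pair the lower barrier in electronic energy above the minimum at the reactant end of the path at ωB97M-V/def2-TZVP//B3LYP-D3(BJ)/def2-SVP in the gas phase goes with the larger mean share of their change in bond order that the two breaking bonds have made at the transition state.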